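Student: When this five-membered ring contracts, which bond goes, in what sequence, and how high is the climb?

Let us read the drawing. The reactant is `[H]/N=[c:2]1\o[cH:4][cH:7][nH:5]1`, a ring of five atoms. C2 carries an exocyclic imino group and sits between the ring oxygen and N5, which bears a hydrogen. On the other side of the oxygen stands C4, a ring carbon with one hydrogen, and C4 is joined to C7, which in turn is joined to N5. The product is `[H]/N=[C:2]1\O[CH:4]1/[CH:7]=[N:5]/[H]`. There C2, the oxygen and C4 make up a ring of three atoms, C2 keeps its imino group, and C4 carries a side chain made of C7 and N5. So N5-C2 breaks, and C2-C4 forms as a new bond across the old ring. As drawn, C4-C7 drops to a single bond and N5-C7 rises to a double bond. The four labelled atoms C2, C4, C7 and N5 close the loop of reacting atoms.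

What would one expect from the structures alone? The forecaster reasoned that the reactant shares electron density among the exocyclic nitrogen, N5 and the oxygen around C2, and that the product gives this up for a small ring. It reasoned that the product should therefore lie high, and that the transition state should be late. The forecaster argued that the two carbons could not approach each other until the ring had opened somewhat, so the cleavage at nitrogen should come ahead of the closure. From this the forecaster pictured a path in two stages, with a flat ring-opened stretch expected between them. For the height, the forecaster thought that the lost delocalisation and the small ring would both have to be paid for in the barrier.

Now the path itself. Two conventions come first: barriers are counted from the minimum at the reactant end of the path; unless something else is named they are given in electronic energy, in the gas phase, at B3LYP-D3(BJ)/def2-SVP, and the bond orders are of Wiberg's kind, in the IAO basis.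

Look at the two distances around C2 near the start of the stretch: at 4% of the stretch of the path in which the bonds change the electronic energy at B3LYP-D3(BJ)/def2-SVP in the gas phase is 26.8 kcal/mol above the minimum at the reactant end of the path, with C2-C4 at 2.15 Å (bond order 0.01), N5-C2 at 1.52 Å (0.97).

Next, watch the same two contacts on the far side of the top of the path: at 73% of that stretch the energy is 88.2 kcal/mol, with C2-C4 at 1.79 Å (bond order 0.54), N5-C2 at 2.14 Å (0.25).

Where is the top? In the calculation the transition state comes at 66% of the stretch of the path in which the bonds change, and its height is an 89.7 kcal/mol barrier in electronic energy above the minimum at the reactant end of the path at B3LYP-D3(BJ)/def2-SVP in the gas phase. Single-point energies on the same geometries yield an 89.5 kcal/mol barrier in electronic energy above the minimum at the reactant end of the path at ωB97M-V/def2-TZVP//B3LYP-D3(BJ)/def2-SVP in the gas phase.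

With that we can go through your questions one at a time. On the height, the blind forecast of 55.0 kcal/mol for the barrier in electronic energy above the minimum at the reactant end of the path at B3LYP-D3(BJ)/def2-SVP in the gas phase lies 34.7 kcal/mol under the calculated value. Turning to the sequence of the two bonds at C2: the blind forecast that N5-C2 would change before C2-C4 along the path holds: along the path C2-C4 lags behind N5-C2. The forecast that the transition state would be late does not hold: judged by how far the bond changes have come, the transition state is central. As for the way the path is divided, the forecast that the path would run in two stages does not hold: along the path the bonds change in one stage.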